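Notes to self. Bonds to make and break, reading the labels off `CS[C:2]#[CH:5].C[S:3][OH:8]>>CS[C:2](=[CH2:5])[S@@:3](C)=[O:8]`: C5-H8 and C2-S3 form, O8-H8 breaks. The step drawn here, read from left to right, is a syn addition of a sulfenic acid to an alkyne over five centres, giving the vinyl sulfoxide.

The alkyne on the left is ethynyl methyl sulfide, with the triple bond at the chain end: C5 is the end carbon with one hydrogen, and C2 carries the methylthio sulfur. The other molecule is methanesulfenic acid, where S3 holds a methyl group and O8, and O8 holds H8. The right side is one molecule. C2 now bears two sulfurs, the methylthio one and S3. C5 is a methylene end with two hydrogens, the former H8 being one of them, and H8 passes from O8 to C5. C5-C2 is drawn triple on the left and double on the right. The sulfur-oxygen link at S3 is drawn single in the acid and double in the sulfoxide. S3 carries a methyl group, oxygen and C2, and is drawn as one defined stereocentre.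

A reaction energy is the difference between the separate, relaxed molecules of the two sides; the geometries come from B3LYP-D3(BJ)/def2-SVP and stay the same at both levels; electronic energies in the gas phase are used throughout. This step's reaction energy is -21.2 kcal/mol at B3LYP/def2-SVP and -28.7 kcal/mol at B3LYP-D3(BJ)/def2-SVP; that is a shift of -7.5 kcal/mol. In this class, with 339 steps counted, the same change of level shifts the reaction energy by -6.9 kcal/mol in the median, by -9.5 kcal/mol to -5.3 kcal/mol in eight of ten; this step is among those counted and lies inside that span. For a further step in this class, the estimate of the reaction energy at B3LYP-D3(BJ)/def2-SVP is the value at B3LYP/def2-SVP less 6.9 kcal/mol, with a margin of 2.6 kcal/mol, as far as that span reaches from the median; what the margin covers is the shift's spread among the counted steps, not the error of either level. Worked on this step, -21.2 kcal/mol less 6.9 kcal/mol makes -28.1 kcal/mol; at B3LYP-D3(BJ)/def2-SVP the calculation gives -28.7 kcal/mol; the difference, 0.6 kcal/mol, is inside the margin; taken over unchanged, the value at B3LYP/def2-SVP would lie 7.5 kcal/mol from the one at B3LYP-D3(BJ)/def2-SVP.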